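Look at the reacting atoms in `C[c:5]1o[c:2](C)[cH:8][cH:9]1.C[C:6](C1CC1)=[S:4]>>C[C@:5]12O[C@:2](C)([CH:8]=[CH:9]1)[S:4][C@@:6]2(C)C1CC1`, and ask which groups sit on them. C5 and C2 each carry a methyl group and are each bonded to the ring oxygen, C9 and C8 each carry one hydrogen, and C6 carries a methyl group and a cyclopropyl group. As drawn, from left to right, this step is a hetero-Diels-Alder reaction of a diene with a thiocarbonyl compound.

What do you have on the left? The five-membered ring is a furan, and its diene is made up of C5, C9, C8 and C2. The other molecule is a thioketone, with its double bond between C6 and S4. And on the right? One bridged bicyclic molecule. Which bonds are new? C5-C6 forms, and C2-S4 forms. These two bonds close a six-membered ring of C5, C6, S4, C2, C8 and C9, with the oxygen as a one-atom bridge between C5 and C2. Which bonds are gone? No pair of atoms comes apart as drawn. C6-S4 drops to a single bond, C5-C9 drops to a single bond, C8-C2 drops to a single bond, and C9-C8 rises to a double bond. In the product, S4 is a thioether sulfur between C6 and C2.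

Electronic energies in the gas phase are used throughout; each reaction energy is taken between the separate, relaxed molecules of the two sides; the geometries come from B3LYP-D3(BJ)/def2-SVP and stay the same at both levels. This step's reaction energy reads -4.0 kcal/mol at B3LYP-D3(BJ)/def2-SVP and -9.0 kcal/mol at ωB97M-V/def2-TZVP; that is a shift of -5.0 kcal/mol. In this class, with 160 steps counted, shifts run from -5.9 kcal/mol to -1.6 kcal/mol in eight cases of ten, with a median of -3.8 kcal/mol; this step is among those counted and lies inside that span. For a further step of this class, the class's rule gives that step's reaction energy at ωB97M-V/def2-TZVP as the one at B3LYP-D3(BJ)/def2-SVP less 3.8 kcal/mol, give or take 2.2 kcal/mol (how far that span reaches from its median); such a margin covers the move from one level to the other and says nothing of the error left at the second; 2.2 kcal/mol of margin on a median of 3.8 kcal/mol is more than half: what carries to a further step is the direction of the shift more than its size. For this step the rule yields -4.0 kcal/mol less 3.8 kcal/mol, that is -7.8 kcal/mol, where ωB97M-V/def2-TZVP gives -9.0 kcal/mol; the two values lie 1.2 kcal/mol apart, inside the margin; taken over unchanged, the value at B3LYP-D3(BJ)/def2-SVP would lie 5.0 kcal/mol from the one at ωB97M-V/def2-TZVP.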